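`C[C@:7]1(c2ccncc2)[CH:8]=[CH:4][CH2:9][S:6]1(=O)=O>>C/[C:7](c1ccncc1)=[CH:8]\[CH:4]=[CH2:9].O=[S:6]=O`

`COc1ccc([C@:7]2(C)[CH:8]=[CH:4][CH2:9][S:6]2(=O)=O)cc1>>COc1ccc(/[C:7](C)=[CH:8]/[CH:4]=[CH2:9])cc1.O=[S:6]=O`

Each of the two reactions drawn here, read from left to right, is a cheletropic loss of sulfur dioxide from a 3-sulfolene to a diene.

Both the 4-pyridyl member and the 4-methoxyphenyl member start from one ring skeleton: a five-membered ring of S6, C7, C8, C4 and C9, in which S6 bears two oxo oxygen atoms, C8 and C4 share the ring's carbon-carbon double bond, and C9 is a methylene carbon. C7 carries a methyl group and an aromatic ring. In both reactions C7-S6 breaks and C9-S6 breaks, and no new bond is drawn between atoms that were apart. Within the carbon chain, C7-C8 rises to a double bond, C4-C9 rises to a double bond, and C8-C4 drops to a single bond. S6 departs with its two oxygen atoms as sulfur dioxide. The four carbon atoms stay joined as an open diene, with a methylene end at C9 and with the methyl group and the aromatic ring on C7. The one group that is changed is that aromatic ring. In the 4-pyridyl member it is a six-membered ring with one nitrogen atom, attached through the carbon opposite the nitrogen. In the 4-methoxyphenyl member it is a benzene ring with a methoxy group on the carbon opposite the point of attachment. In each member this ring stands directly on C7, an atom that loses its bond to S6.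

A gap is called only where it is larger than 1.0 kcal/mol; either member's barrier starts from the reactant at its lowest located minimum; all barriers here are electronic energies from one level, B3LYP-D3(BJ)/def2-SVP; the geometries come from the gas phase for both media. In the gas phase the calculation gives 18.1 kcal/mol for the 4-pyridyl member and 17.2 kcal/mol for the 4-methoxyphenyl member; at 0.9 kcal/mol apart the two are too close to call. In a conductor-like polarizable continuum model of toluene one finds a barrier of 18.9 kcal/mol for the 4-pyridyl member and of 17.7 kcal/mol for the 4-methoxyphenyl member: the 4-methoxyphenyl member has the lower one, by 1.2 kcal/mol. With the change of medium the 4-pyridyl member's barrier moves by +0.8 kcal/mol and the 4-methoxyphenyl member's by +0.5 kcal/mol; the gap between the two, counted as the 4-methoxyphenyl member's barrier less the 4-pyridyl member's, changes from -0.9 kcal/mol to -1.2 kcal/mol, by 0.3 kcal/mol. Among 397 counted pairs that 293 reactions of the class form, a barrier's move has a median size of 0.6 kcal/mol, a gap's move one of 0.4 kcal/mol, and eight of ten gaps move by no more than 0.8 kcal/mol; where the gap is called in the gas phase, in 225 pairs, the order holds in the conductor-like model of toluene in 197, turns in none and is too close to call in 28; the count holds this pair too. As for a further pair of this class, the estimate of the gap in the conductor-like model of toluene is the gap in the gas phase, to within 0.8 kcal/mol in eight cases of ten; a barrier by itself moves by 0.6 kcal/mol in the median, more than a gap (0.4 kcal/mol) but less than twice as far; what is counted is how the change of medium carries through a pair, not the error of the continuum model. Here the gap moves by 0.3 kcal/mol and so lies within the 0.8 kcal/mol that eight of ten keep; the order of the two is too close to call in the gas phase and called in the conductor-like model of toluene, with the 4-methoxyphenyl member the lower.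

How often such an estimate holds was counted on some computed cases of the class; for further cases it may hold less often.

With the geometries unchanged, a better level, ωB97M-V/def2-TZVP, gives gas-phase barriers of 32.6 kcal/mol for the 4-pyridyl member and 31.8 kcal/mol for the 4-methoxyphenyl member.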